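How high is the barrier for this step? We turn to the drawing on the board. `[Rh+2:1]<-1<-2<-3<-4(<-[n:6]5c(nccc5N(C)C)-c5[cH:5]cncc5)([O:4]C(C)=[O:3])<-[cH]5[cH]1[cH]2[cH-]3[cH]45>>[Rh+2:1]1<-2<-3<-4<-5(<-[cH]6[cH]2[cH]3[cH-]4[cH]56)(<-[n:6]2c(ccnc2-c2[c:5]1cncc2)N(C)C)<-[O:4]=C([OH:3])C` What happens here is a metalation of an aromatic carbon by rhodium, with the proton passed to a bound carboxylate. An arrow in the drawing shows a ligand atom that lends electrons to the metal, and arrows from neighbouring carbons stand for one side-on hold. The neural network potential OrbMol v2 yielded the coordinates and energies. In the drawing Rh1-C5 and H5-O3 form while C5-H5 breaks. In the starting complex Rh1 carries cyclopentadienyl and acetate. We also find a pyrimidine ring on the metal through N6, with a dimethylamino group on one carbon beside N6 and a pyridine ring on the other. C5 belongs to that pyridine ring and carries H5. At the start C5 is within reach of Rh1, a contact that is not drawn. The system is a cation with one charge, computed without a counterion. The start is the form with one arm of the carboxylate free, and the cost of reaching it from the chelate is left out. At the end a new ring runs through Rh1, N6 and C5, and acetic acid stays on the metal through O4.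

The forecaster saw the drawing, the type of step and a note on the start, and no number, and judged the complex already well organised, with the free oxygen O3 able to swing toward H5, so that the barrier paid only for the concerted transfer and not for opening a chelate. It reasoned that a cationic metal under an unsubstituted ring was electrophilic enough to favour activation of C5-H5, and that the ring nitrogen of the pyridine fragment made H5 more acidic and strengthened the coming metal-carbon bond. It saw the dimethylamino group beside N6 both improving N6 as a donor and crowding the metal, and it took these effects as nearly cancelling when it set its figure. For the end it pictured a metallacycle with acetic acid held through O4, and it judged the strong metal-aryl bond and the relief of a strained approach enough to make the step mildly downhill, even though neutral acid holds on less firmly than anionic acetate. At the saddle point it placed the metal-carbon bond nearly formed, with C5-H5 clearly stretched and H5 shared between C5 and O3.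

We turn to the calculation. OrbMol v2 approximates ωB97M-V/def2-TZVPD, and a small network taught at this level on like steps corrected its electronic energies. Electronic energies include no zero-point energy, and a hydrogen moves in this step. Gas-phase electronic energy is meant, measured from the starting form. The board now carries a 6.1 kcal/mol barrier. One initial conformer lies behind the barrier. For the barrier the forecast stood at 10.0 kcal/mol, 3.9 kcal/mol too high. The end lies 17.1 kcal/mol below the start. Our ledger also holds 23.2 kcal/mol for the reverse step. The guess for the end minus the start, -4.0 kcal/mol, ended up 13.1 kcal/mol too high.

We follow the other contacts at the metal. Rh1-O4 passes from 2.04 Å at the start to 2.08 Å at the transition state and to 2.16 Å at the end. Rh1-N6 passes from 2.15 Å through 2.16 Å at the saddle point to 2.14 Å. At the transition state the angle N6-Rh1-C5 is 78°, at the end 80°. The angle O4-Rh1-C5 is 95° at the transition state.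

Then we watch the proton in flight. H5-O3 moves from 1.42 Å at the saddle to 0.98 Å at the end. The angle C5-H5-O3 is 171° at the saddle point. C5-H5 is 1.08 Å at the start and 1.24 Å in the transition structure. The forecast of 1.33 Å for C5-H5 at the transition state proved 0.09 Å too long. Rh1-C5 measures 2.18 Å at the saddle, against 2.41 Å at the start and 2.01 Å at the end. The forecast of 2.17 Å for Rh1-C5 at the transition state ended up 0.01 Å too short.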